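Start with what hangs on each atom that will react. The azide `Clc1cccc([N:2]=[N+:7]=[N-:1])c1` has three nitrogens in a row: N2 carries the chlorinated aryl ring, N7 sits in the middle with its formal positive charge, and N1 at the far end carries nothing but its formal negative charge. The alkene `CO/[CH:8]=[CH:3]/C#N` has two carbons joined by the double bond, each with one hydrogen and one group: C8 carries the methoxy group and C3 carries the cyano group. The two groups sit trans across the double bond as drawn.

A ring closure joins the two ends of the azide to the two alkene carbons, and there are exactly two ways to pair them. One way is drawn as `Clc1cccc([N:2]=[N+:7]=[N-:1])c1.CO/[CH:8]=[CH:3]/C#N>>CO[C@@H:8]1[N:1]=[N:7][N:2](c2cccc(Cl)c2)[C@H:3]1C#N`. Here N2-C3 forms and N1-C8 forms, giving `CO[C@@H]1N=NN(c2cccc(Cl)c2)[C@H]1C#N`, with the cyano-bearing carbon at the substituted nitrogen. The other way is drawn as `Clc1cccc([N:2]=[N+:7]=[N-:1])c1.CO/[CH:8]=[CH:3]/C#N>>CO[C@@H:8]1[N:2](c2cccc(Cl)c2)[N:7]=[N:1][C@H:3]1C#N`. Here N2-C8 forms and N1-C3 forms, giving `CO[C@H:8]1[C@H:3](C#N)[N:1]=[N:7][N:2]1c1cccc(Cl)c1`, with the cyano-bearing carbon at the terminal nitrogen. Each product holds a five-membered ring of three nitrogens and two carbons. On either route C3-C8 drops to a single bond and N2-N7 drops to a single bond, while the aryl ring and the two groups stay in place.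

The forecaster reasoned that the methoxy oxygen would push electron density through the double bond toward the cyano end. It reasoned that this would make C3 the nucleophilic carbon and C8 the electrophilic one. The forecaster thought that the azide would be polarized in a complementary way, with N1 as its electrophilic end and N2 as its nucleophilic end. The forecaster expected that pairing C3 with N1 and C8 with N2 would suit both polarizations and give the path with the lower barrier. The forecaster argued that the opposite pairing would work against both polarizations at once. It guessed a size for the gap between the two barriers.

The setting, unless another is named: electronic energy, ωB97M-V/def2-TZVP//B3LYP-D3(BJ)/def2-SVP, the gas phase, with a barrier measured from the separated molecules. On the ordering of the two paths, the blind forecast that the cyano-bearing carbon at terminal nitrogen path would have the lower barrier holds: the barrier in electronic energy above the separated molecules at ωB97M-V/def2-TZVP//B3LYP-D3(BJ)/def2-SVP in the gas phase on the cyano-bearing carbon at substituted nitrogen path, 25.5 kcal/mol, is higher than that on the cyano-bearing carbon at terminal nitrogen path, 21.8 kcal/mol. The blind forecast of 3.0 kcal/mol for the gap by which the cyano-bearing carbon at terminal nitrogen path would lie below the other, both barriers taken in electronic energy above the separated molecules at ωB97M-V/def2-TZVP//B3LYP-D3(BJ)/def2-SVP in the gas phase, came out 0.7 kcal/mol too small, which counts as a hit.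

Now to the two saddle points, where the structures can be read as plainly as the starting molecules. On each path the reacting atoms form a ring of five atoms. The bond orders are of Wiberg's kind, in the IAO basis, at B3LYP-D3(BJ)/def2-SVP.

The optimised structure with C3 facing N2 has N2-C3 at 2.10 Å and N1-C8 at 2.03 Å at the transition state of the cyano-bearing carbon at substituted nitrogen path. N1-C8 at the transition state of the cyano-bearing carbon at substituted nitrogen path, 2.03 Å, is shorter than N2-C3, 2.10 Å. In terms of bond order, N2-C3 has made 36% of its change in bond order at the transition state of the cyano-bearing carbon at substituted nitrogen path, and N1-C8 has made 44% of its change in bond order.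

The rival structure, with C3 facing N1, shows N2-C8 at 2.09 Å and N1-C3 at 2.11 Å at the transition state of the cyano-bearing carbon at terminal nitrogen path. N2-C8 at the transition state of the cyano-bearing carbon at terminal nitrogen path, 2.09 Å, and N1-C3, 2.11 Å, are about the same. Its bond orders tell this: N2-C8 has made 36% of its change in bond order at the transition state of the cyano-bearing carbon at terminal nitrogen path, and N1-C3 has made 40% of its change in bond order. The transition state is early in both paths.

A chemist choosing between the two rings wants the barriers set side by side. Read that way, the barrier in electronic energy above the separated molecules at ωB97M-V/def2-TZVP//B3LYP-D3(BJ)/def2-SVP in the gas phase of the cyano-bearing carbon at terminal nitrogen path lies 3.7 kcal/mol below that of the cyano-bearing carbon at substituted nitrogen path. The cyano-bearing carbon at terminal nitrogen path is favoured over the cyano-bearing carbon at substituted nitrogen path, of the paths computed.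

Two further comparisons remain, one on the products and one on the barriers. Turning to the two triazoline rings, the reaction energy in electronic energy between the separate, relaxed molecules of the two sides at ωB97M-V/def2-TZVP//B3LYP-D3(BJ)/def2-SVP in the gas phase on the cyano-bearing carbon at terminal nitrogen path, -23.1 kcal/mol, is lower than that on the cyano-bearing carbon at substituted nitrogen path, -21.2 kcal/mol. Read beside the barriers already given, the barrier in electronic energy above the separated molecules at B3LYP-D3(BJ)/def2-SVP in the gas phase on the cyano-bearing carbon at substituted nitrogen path, 19.8 kcal/mol, is higher than that on the cyano-bearing carbon at terminal nitrogen path, 15.8 kcal/mol.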